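`C[C@@:7]1(c2ccncc2)[CH2:5][CH:3]=[N:1]1>>C/[C:7](c1ccncc1)=[N:1]\[CH:3]=[CH2:5]`

`C[C@@:7]1(C#N)[CH2:5][CH:3]=[N:1]1>>C/[C:7](C#N)=[N:1]\[CH:3]=[CH2:5]`

The two reactions shown share their class: either one, taken from left to right as drawn, is a four-electron ring opening of a 1-azetine.

The 4-pyridyl member and the cyano member share one kind of ring: the left-hand side of each is a four-membered ring of one nitrogen atom and three carbon atoms. Around this ring, N1 is double-bonded to C3, C3 is joined to the methylene carbon C5, C5 is joined to C7, and C7 is joined back to N1. The right-hand side of each is an open chain of the same four atoms in the sequence C5, C3, N1, C7, with C5 as its methylene end. In both reactions C5-C7 breaks, so the ring is gone. C5-C3 rises to a double bond, N1-C7 rises to a double bond, and C3-N1 drops to a single bond. The one group that differs stands on C7: a 4-pyridyl group, bound through a ring carbon, in the 4-pyridyl member, and a cyano group, bound through its carbon, in the cyano member. On the left-hand side this group sits directly on C7, one end of the bond that breaks. On the right-hand side it sits on the same atom, now a carbon of the double bond N1-C7, at the end of the chain opposite C5.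

Which member has the lower, that is the more negative, reaction energy is said only for differences above 1.0 kcal/mol; the four numbers rest on the structures optimised at B3LYP-D3(BJ)/def2-SVP, on which the harmonic frequencies are computed at the same level; what is compared throughout is the reaction energy at B3LYP-D3(BJ)/def2-SVP in the gas phase; a reaction energy is, for both members, the difference between the reactant and the product, each at its lowest located minimum, left-hand side subtracted from right-hand side; each free energy is that of ideal gases at 1 atm and 298.15 K.

Taken in electronic energy, the reaction energy is -11.7 kcal/mol in the 4-pyridyl member's case and -9.4 kcal/mol in the cyano member's: a difference of 2.3 kcal/mol, and the 4-pyridyl member lies lower.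

In free energy the 4-pyridyl member shows a reaction energy of -13.5 kcal/mol, the cyano member one of -11.6 kcal/mol; the difference comes to 1.9 kcal/mol, and the lower value belongs to the 4-pyridyl member.

The cyano member's reaction energy less the 4-pyridyl member's equals the energy of an exchange on paper, in which the cyano member's reaction runs forwards and the 4-pyridyl member's backwards.

On going from electronic energy to free energy the reaction energy of the 4-pyridyl member shifts by -1.8 kcal/mol, the one of the cyano member by -2.2 kcal/mol; that takes the difference from +2.3 kcal/mol to +1.9 kcal/mol: a change of 0.4 kcal/mol.

From 264 reactions of this class 313 pairs were formed and counted: this change of the kind of energy shifts a reaction energy by 1.5 kcal/mol and the difference within a pair by 0.4 kcal/mol, median sizes; in eight pairs out of ten the difference changes by at most 1.0 kcal/mol; a lower member can be named in electronic energy in 232 pairs: in free energy the same member is lower in 198, the other in none, and the call is too close in 34; this pair was itself counted.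

In the case of one more pair from this class, estimate the difference in free energy by the one in electronic energy; eight times out of ten the two lie within 1.0 kcal/mol; of the 232 ranked pairs the ranking survives in 198; single reaction energies are shifted at least twice as much, 1.5 kcal/mol against 0.4 kcal/mol in the median; whether the harmonic treatment is right in itself, these counts do not say.

This pair's own difference changes by 0.4 kcal/mol between the two settings, within the rule's 1.0 kcal/mol; and the 4-pyridyl member keeps the lower reaction energy from electronic energy to free energy.

How often such an estimate holds was counted on some computed cases of the class; for further cases it may hold less often.

The electronic reaction energies are better taken from ωB97M-V/def2-TZVP, which on the same geometries gives -4.7 kcal/mol for the 4-pyridyl member and -2.5 kcal/mol for the cyano member.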